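The question is which bonds are new and which are gone between the two structures of this step, and what sits at the reacting atoms as drawn. On the reactant side, `Fc1ccc(/[CH:3]=[CH:6]\[CH2:2][N:4]=[N+:7]=[N-:5])cc1`, the azide group sits on the methylene carbon C2 through N4, and C2 is joined to the alkene carbon C6, whose partner C3 carries a hydrogen and a para-fluorophenyl ring. On the product side, `Fc1ccc([C@H:3]([N:5]=[N+:7]=[N-:4])[CH:6]=[CH2:2])cc1`, the azide group sits on C3 through N5, beside the hydrogen, the fluorophenyl ring and a vinyl group made up of C6 and C2. As drawn, from left to right, this step is a [3,3]-sigmatropic shift of an allylic azide (Winstein rearrangement). Both molecules are allylic azides and isomers of each other, and the double bond of the reactant, between C3 and C6, is drawn cis. N5-C3 forms, and N4-C2 breaks. N5, the terminal nitrogen of the azide in the reactant, carries the bond to C3 in the product, and N4, bonded to C2 in the reactant, is the terminal nitrogen in the product. C2-C6 rises to a double bond, and C6-C3 drops to a single bond. C2 is the terminal methylene carbon of the product, and C3 is a stereocentre there, with four different groups. By reaction energy is meant the difference between the reactant and the product, each at its lowest located minimum; one set of geometries, optimised at B3LYP-D3(BJ)/def2-SVP, serves both levels; electronic energies in the gas phase are used throughout. For this step the calculation gives a reaction energy of 3.0 kcal/mol at B3LYP-D3(BJ)/def2-SVP and of 0.6 kcal/mol at ωB97M-V/def2-TZVP, a shift of -2.4 kcal/mol. In this class, with 108 steps counted, the shift has a median of -1.6 kcal/mol, eight of ten from -2.5 kcal/mol to -0.5 kcal/mol; among those counted, this step lies inside that span. On a further step of the class, take 1.6 kcal/mol off the value at B3LYP-D3(BJ)/def2-SVP, and the result estimates that step's reaction energy at ωB97M-V/def2-TZVP, allowing 1.1 kcal/mol, that span's farthest reach from its median; the margin tells how well the one level can stand in for the other in this class, not how accurate either is. On this step: 3.0 kcal/mol less 1.6 kcal/mol gives 1.4 kcal/mol; at ωB97M-V/def2-TZVP the calculation gives 0.6 kcal/mol; the two values lie 0.8 kcal/mol apart, inside the margin.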